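How high is the barrier of the step below at each level of theory on offer, and by how much does each value differ from the value at the level of the geometry?

At the saddle point of `[O:6]=[CH2:7].C=[CH:8][NH:5]C(N)=O>>C=[CH:8][O:6][CH2:7][NH:5]C(N)=O`, the reacting atoms C7, O6, C8 and N5 form a ring of four atoms. Reading the two sides of the drawing, C7-N5 forms and C8-O6 forms, while N5-C8 breaks and C7-O6 drops to a single bond. Oxygen thus takes the place of nitrogen on C8, and N5 ends up on the methylene carbon C7. The carbonyl group on N5 and the terminal methylene group of the vinyl unit appear unchanged on both sides of the drawing.

The saddle point and the minima on both sides were optimised at B3LYP-D3(BJ)/def2-SVP, and every other level named here is a single point on those geometries. Two questions are open. What barrier does each level give for this saddle point? And how large is each shift against the level of the geometry, and in which direction?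

For the answer, energies are given in electronic energy at B3LYP-D3(BJ)/def2-SVP in the gas phase, unless something else is named, and a barrier is counted from the separated molecules. The optimisation's own level serves as the reference, and the calculation arrives there at a barrier in electronic energy above the separated molecules at B3LYP-D3(BJ)/def2-SVP in the gas phase that comes to 51.2 kcal/mol.

The first single point keeps the basis set of the reference and gives a barrier in electronic energy above the separated molecules at B3LYP/def2-SVP//B3LYP-D3(BJ)/def2-SVP in the gas phase that comes to 57.0 kcal/mol. The other two single points share a second basis set. With the first of these functionals, the calculation reaches a barrier in electronic energy above the separated molecules at M06-2X/def2-TZVP//B3LYP-D3(BJ)/def2-SVP in the gas phase that comes to 53.0 kcal/mol. The second of them yields a barrier in electronic energy above the separated molecules at ωB97M-V/def2-TZVP//B3LYP-D3(BJ)/def2-SVP in the gas phase that comes to 52.2 kcal/mol.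

Now the shifts, taken against the reference in the same sequence of levels. In electronic energy in the gas phase, the change from B3LYP-D3(BJ)/def2-SVP to B3LYP/def2-SVP//B3LYP-D3(BJ)/def2-SVP raises the barrier, counted from the separated molecules, by 5.8 kcal/mol. Next, in electronic energy in the gas phase, the change from B3LYP-D3(BJ)/def2-SVP to M06-2X/def2-TZVP//B3LYP-D3(BJ)/def2-SVP raises the barrier, counted from the separated molecules, by 1.8 kcal/mol. Finally, in electronic energy in the gas phase, the change from B3LYP-D3(BJ)/def2-SVP to ωB97M-V/def2-TZVP//B3LYP-D3(BJ)/def2-SVP raises the barrier, counted from the separated molecules, by 1.1 kcal/mol.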